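`C[C:5](C#N)=[N+:2]=[N-:7].N#C[C:3]#[CH:1]`

Five atoms carry all the change in this step: C5, N2 and N7 of the diazo compound, C1 and C3 of the alkyne. At the saddle point these reacting atoms form a ring of five.

The two starting materials are `C[C:5](C#N)=[N+:2]=[N-:7]` and `N#C[C:3]#[CH:1]`. In the diazo compound, C5 holds a methyl group and a cyano group and is drawn with a double bond to N2, which bears the formal positive charge; the end atom N7 bears the formal negative charge. In the alkyne, C3 holds a cyano group and C1 holds a hydrogen. The product is `C[C@:5]1(C#N)[N:2]=[N:7][CH:1]=[C:3]1C#N`.

Two new bonds appear. C5-C3 forms, joining the two carbons that each bear a cyano group. N7-C1 forms, joining the end nitrogen to the alkyne carbon with the hydrogen. Inside the diazo part, C5-N2 drops to a single bond. In the alkyne, the triple bond C3-C1 is drawn as a double bond in the product. C5 ends up with four single bonds, to its methyl group, its cyano group, N2 and C3.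

That is what the drawings tell a chemist. They are silent on the height of the hill. How high is the barrier? How much does the answer depend on the level chosen for the energy? All the structures, the saddle point and the minima on both sides, were optimised at B3LYP-D3(BJ)/def2-SVP, and every other level is a single point on those structures.

A word on conventions comes before any energy: unless something else is named, an energy here is an electronic energy at B3LYP-D3(BJ)/def2-SVP in the gas phase, and a barrier is counted from the separated molecules. For the climb, the geometry's own level yields a barrier of 11.8 kcal/mol in electronic energy above the separated molecules at B3LYP-D3(BJ)/def2-SVP in the gas phase. For the whole step it yields a reaction energy in electronic energy between the separate, relaxed molecules of the two sides at B3LYP-D3(BJ)/def2-SVP in the gas phase that comes to -45.2 kcal/mol.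

Now the same basis set with another functional. The single points show a barrier of 10.9 kcal/mol in electronic energy above the separated molecules at PBE0-D3(BJ)/def2-SVP//B3LYP-D3(BJ)/def2-SVP in the gas phase. As for the shift, set against B3LYP-D3(BJ)/def2-SVP, PBE0-D3(BJ)/def2-SVP//B3LYP-D3(BJ)/def2-SVP moves the barrier, counted from the separated molecules, by 0.9 kcal/mol, which counts as about the same, both in electronic energy in the gas phase. The step as a whole has a reaction energy in electronic energy between the separate, relaxed molecules of the two sides at PBE0-D3(BJ)/def2-SVP//B3LYP-D3(BJ)/def2-SVP in the gas phase that comes to -53.8 kcal/mol.

Next come the two levels with the other basis set. One of them has a barrier of 14.6 kcal/mol in electronic energy above the separated molecules at ωB97M-V/def2-TZVP//B3LYP-D3(BJ)/def2-SVP in the gas phase. Set against B3LYP-D3(BJ)/def2-SVP, ωB97M-V/def2-TZVP//B3LYP-D3(BJ)/def2-SVP raises the barrier, counted from the separated molecules, by 2.8 kcal/mol, both in electronic energy in the gas phase. Its value for the whole step is a reaction energy in electronic energy between the separate, relaxed molecules of the two sides at ωB97M-V/def2-TZVP//B3LYP-D3(BJ)/def2-SVP in the gas phase that comes to -50.8 kcal/mol.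

The remaining level has a barrier of 17.2 kcal/mol in electronic energy above the separated molecules at ωB97X-D/def2-TZVP//B3LYP-D3(BJ)/def2-SVP in the gas phase, and for the whole step a reaction energy in electronic energy between the separate, relaxed molecules of the two sides at ωB97X-D/def2-TZVP//B3LYP-D3(BJ)/def2-SVP in the gas phase that comes to -48.0 kcal/mol. Set against B3LYP-D3(BJ)/def2-SVP, ωB97X-D/def2-TZVP//B3LYP-D3(BJ)/def2-SVP raises the barrier, counted from the separated molecules, by 5.4 kcal/mol, both in electronic energy in the gas phase.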